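What sits on the reacting atoms? The reaction as drawn is `CCOC(=O)/[CH:6]=[CH:3]/[C:2](C)(C)[S:8][C:5]#[N:1]>>CCOC(=O)[C@H:6]([CH:3]=[C:2](C)C)[N:1]=[C:5]=[S:8]`. C2 bears two methyl groups and S8; S8 is joined to C5, and C5 and N1 make up the cyano group; C6 bears the ester group and is doubly bonded to C3.

Which bonds have to change? N1-C6 forms and S8-C2 breaks, while C3-C6 drops to a single bond, N1-C5 drops from a triple to a double bond, and C2-C3 and C5-S8 each rise to a double bond. N1, C5, S8, C2, C3 and C6 make up the ring of six atoms at the transition state. As drawn, from left to right, this step is a [3,3]-sigmatropic rearrangement of an allylic cyanate or thiocyanate to an isocyanate or isothiocyanate.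

How high should the barrier be? The forecaster reasoned that the tertiary carbon C2 would make the S8-C2 bond weak. The forecaster mistakenly argued that nitrogen adding at C6 would resemble a conjugate addition, which would in fact take place at the β carbon C3, not at the α carbon C6. C6 would give up conjugation with the ester on becoming tetrahedral. The forecaster concluded that the barrier would lie somewhat below that of a simple unactivated allylic thiocyanate.

And the energy of the step? The forecaster assumed that isothiocyanates would be intrinsically more stable than thiocyanates. It expected relief at the quaternary carbon bearing sulfur. It reasoned that the new trisubstituted double bond C2-C3 would compensate for the lost conjugation with the ester. The step was expected to release energy.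

What must be fixed before a number means anything? Unless the sentence names something else, read every energy as electronic energy at ωB97M-V/def2-TZVP on geometries from B3LYP-D3(BJ)/def2-SVP in the gas phase and every barrier as measured from the reactant at its lowest located minimum. So how high is the saddle point? The calculation arrives at a barrier of 26.6 kcal/mol at ωB97M-V/def2-TZVP//B3LYP-D3(BJ)/def2-SVP in the gas phase, in electronic energy, above the reactant at its lowest located minimum. The blind forecast of 21.0 kcal/mol for the barrier in electronic energy above the reactant at its lowest located minimum at ωB97M-V/def2-TZVP//B3LYP-D3(BJ)/def2-SVP in the gas phase lies 5.6 kcal/mol under the calculated value.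

Does the starting point matter? The minimum at the reactant end of the path is a zero of its own, and from it the calculation reports a barrier of 26.6 kcal/mol at ωB97M-V/def2-TZVP//B3LYP-D3(BJ)/def2-SVP in the gas phase, in electronic energy, above the minimum at the reactant end of the path.

What happens when only the level changes? With the saddle point and the minima on both sides kept as optimised at B3LYP-D3(BJ)/def2-SVP, the barrier in electronic energy above the reactant at its lowest located minimum in the gas phase comes to 16.6 kcal/mol at B3LYP-D3(BJ)/def2-SVP, 25.1 kcal/mol at M06-2X/6-31G(d), 20.3 kcal/mol at PBE0-D3(BJ)/def2-SVP, 24.8 kcal/mol at ωB97X-D/6-311+G(d,p) and 26.6 kcal/mol at ωB97M-V/def2-TZVP. How far does each level stand from the one that made the geometries? With B3LYP-D3(BJ)/def2-SVP as the reference, M06-2X/6-31G(d)//B3LYP-D3(BJ)/def2-SVP gives a barrier, counted from the reactant at its lowest located minimum, that is 8.5 kcal/mol higher, in electronic energy in the gas phase. Next, with B3LYP-D3(BJ)/def2-SVP as the reference, PBE0-D3(BJ)/def2-SVP//B3LYP-D3(BJ)/def2-SVP gives a barrier, counted from the reactant at its lowest located minimum, that is 3.7 kcal/mol higher, in electronic energy in the gas phase. Then, with B3LYP-D3(BJ)/def2-SVP as the reference, ωB97X-D/6-311+G(d,p)//B3LYP-D3(BJ)/def2-SVP gives a barrier, counted from the reactant at its lowest located minimum, that is 8.2 kcal/mol higher, in electronic energy in the gas phase.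

Does a continuum around the molecule change the count? At B3LYP-D3(BJ)/def2-SVP, in electronic energy, a conductor-like polarizable continuum model of acetonitrile in place of the gas phase moves the barrier, counted from the reactant at its lowest located minimum, by 0.4 kcal/mol: the two values count as about the same. Then, at B3LYP-D3(BJ)/def2-SVP, in electronic energy, the SMD (solvation model based on density) continuum model of acetonitrile in place of the gas phase lowers the barrier, counted from the reactant at its lowest located minimum, by 1.6 kcal/mol. For the other liquid, at B3LYP-D3(BJ)/def2-SVP, in electronic energy, a conductor-like polarizable continuum model of toluene in place of the gas phase moves the barrier, counted from the reactant at its lowest located minimum, by 0.1 kcal/mol: the two values count as about the same. Once more, at B3LYP-D3(BJ)/def2-SVP, in electronic energy, the SMD (solvation model based on density) continuum model of toluene in place of the gas phase lowers the barrier, counted from the reactant at its lowest located minimum, by 1.1 kcal/mol.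

Where does the step lead? The path ends on a 1.0 kcal/mol reaction energy at ωB97M-V/def2-TZVP//B3LYP-D3(BJ)/def2-SVP in the gas phase, in electronic energy, between the minima at the two ends of the path. The geometry's own method returns a -6.2 kcal/mol reaction energy at B3LYP-D3(BJ)/def2-SVP in the gas phase, in electronic energy, between the minima at the two ends of the path. A third count yields a -0.8 kcal/mol reaction energy at ωB97M-V/def2-TZVP//B3LYP-D3(BJ)/def2-SVP in the gas phase, in electronic energy, between the reactant and the product, each at its lowest located minimum. The blind forecast of -7.0 kcal/mol for the reaction energy in electronic energy between the reactant and the product, each at its lowest located minimum at ωB97M-V/def2-TZVP//B3LYP-D3(BJ)/def2-SVP in the gas phase lies 6.2 kcal/mol under the calculated value.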